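Two bonds have to be made in `O=[C:7]=[C:2](F)F.COC(=O)CC[C:5]#[CH:9]>>COC(=O)CC[C:5]1=[CH:9][C:2](F)(F)[C:7]1=O`: C2-C9 and C7-C5. The step drawn here, read from left to right, is a [2+2] cycloaddition of a ketene with an alkyne to a cyclobutenone. In the ketene `O=[C:7]=[C:2](F)F`, C2 carries two fluorine atoms and is joined by a double bond to C7, which is joined by a second double bond to oxygen. The alkyne `[CH:9]#[C:5]CCC(=O)OC` has a terminal triple bond, C5-C9: C9 carries one hydrogen, and C5 carries a chain of two methylene groups that ends in a methyl ester group. The new bond C2-C9 links the fluorine-bearing carbon of the ketene to the hydrogen-bearing end of the alkyne, and the new bond C7-C5 links the carbonyl carbon to the chain-bearing end. C2-C7 drops to a single bond, and C5-C9 drops to a double bond. The product `COC(=O)CC[C:5]1=[CH:9][C:2](F)(F)[C:7]1=O` has a new four-membered carbon ring of C2, C7, C5 and C9, in which C7 is the carbonyl carbon between C2 and C5. Gas phase, electronic energies, barriers from the separated molecules; the geometries come from B3LYP-D3(BJ)/def2-SVP. From M06-2X/def2-TZVP to ωB97M-V/def2-TZVP this step's barrier goes from 9.0 kcal/mol to 8.8 kcal/mol: by -0.2 kcal/mol. In its class 102 steps are computed alike, median move -0.8 kcal/mol; eight of ten moves range from -1.5 kcal/mol to 0.0 kcal/mol: this step lies inside that span. What carries over to a next step computed alike is the barrier at M06-2X/def2-TZVP plus the class's median, with an allowance of 0.8 kcal/mol, as an estimate of the barrier at ωB97M-V/def2-TZVP: among the steps counted the allowance covered eight of ten or more. If nothing is added, this step's barrier at M06-2X/def2-TZVP is 0.2 kcal/mol off the one at ωB97M-V/def2-TZVP; the sum with the median is 8.2 kcal/mol, 0.6 kcal/mol the distance left: within the allowance; on this step the median added makes the miss larger, not smaller. None of the 102 steps counted is this step.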